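Which of the two ways of joining `C[CH:2]=[N+:8]=[N-:1]` and `Clc1cccc(C[C:3]#[CH:6])c1` comes to the lower barrier, and in what do their transition states differ?

Both paths share the same two starting molecules and the same kind of product. In the diazo compound, C2 carries the methyl group and one hydrogen, N8 is the central nitrogen with the formal positive charge, and N1 is the terminal nitrogen with the formal negative charge. In the alkyne, C3 carries the methylene group bonded to the chlorinated benzene ring, and C6 carries one hydrogen. On either path, C2 and N1 each bond to one alkyne carbon. Two bonds form, and at the transition state the reacting atoms form a ring of five atoms. The drawn product is a five-membered ring made of C2, N8, N1, C3 and C6. In it, C2-N8 drops to a single bond and C3-C6 drops from a triple to a double bond.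

The paths part over which alkyne carbon goes to which end of the diazo unit. One is the substituted carbon at nitrogen path, `C[CH:2]=[N+:8]=[N-:1].Clc1cccc(C[C:3]#[CH:6])c1>>C[C@H:2]1[N:8]=[N:1][C:3](Cc2cccc(Cl)c2)=[CH:6]1`: C2-C6 forms and N1-C3 forms, and the side chain ends up on the ring carbon bonded to nitrogen, as in `C[C@@H]1C=C(Cc2cccc(Cl)c2)N=N1`. The other is the substituted carbon at carbon path, `C[CH:2]=[N+:8]=[N-:1].Clc1cccc(C[C:3]#[CH:6])c1>>C[C@@H:2]1[N:8]=[N:1][CH:6]=[C:3]1Cc1cccc(Cl)c1`: C2-C3 forms and N1-C6 forms, and the side chain ends up on the ring carbon bonded to C2, as in `C[C@@H]1N=NC=C1Cc1cccc(Cl)c1`.

This leaves three questions. What barrier does each path have? How evenly do the two new bonds come along on each path? What charges do the alkyne carbons carry at each transition state?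

Unless something else is named, an energy here is an electronic energy at ωB97M-V/def2-TZVP on geometries from B3LYP-D3(BJ)/def2-SVP in the gas phase and a barrier is counted from the separated molecules. Each path has its barrier from the same two molecules: the barrier in electronic energy above the separated molecules at ωB97M-V/def2-TZVP//B3LYP-D3(BJ)/def2-SVP in the gas phase on the substituted carbon at carbon path, 13.9 kcal/mol, and that on the substituted carbon at nitrogen path, 13.9 kcal/mol, are about the same. Put as a gap, the barrier in electronic energy above the separated molecules at ωB97M-V/def2-TZVP//B3LYP-D3(BJ)/def2-SVP in the gas phase of the substituted carbon at nitrogen path and that of the substituted carbon at carbon path lie 0.0 kcal/mol apart, which counts as about the same. On the question posed at the start, the substituted carbon at nitrogen path and the substituted carbon at carbon path lie too close to name a winner.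

Now the transition states themselves. Charges are IAO charges and bond orders are Wiberg bond orders in the IAO basis, at B3LYP-D3(BJ)/def2-SVP. As for the position of the saddle point along each path, the transition state is early in both paths. The calculation also compares how evenly the two new bonds have formed: the synchronicity at the transition state of the substituted carbon at carbon path, 0.89, is larger than that at the transition state of the substituted carbon at nitrogen path, 0.82. For the other measures of progress, the two paths are about the same in the mean share of their change in bond order that the two forming bonds have made, the charge on C2 and the charge on N1, all at the transition state.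

The charges come next. The two alkyne carbons carry -0.26 e on C6 at the transition state of the substituted carbon at nitrogen path and -0.06 e on C3. Across the fork, the same two atoms carry -0.26 e on C6 at the transition state of the substituted carbon at carbon path and -0.07 e on C3.

Each path ends in its own ring, and the two rings can be set side by side: the reaction energy in electronic energy between the separate, relaxed molecules of the two sides at ωB97M-V/def2-TZVP//B3LYP-D3(BJ)/def2-SVP in the gas phase on the substituted carbon at carbon path, -59.4 kcal/mol, is higher than that on the substituted carbon at nitrogen path, -60.6 kcal/mol. A second pair of barriers stands beside the first: the barrier in electronic energy above the separated molecules at B3LYP-D3(BJ)/def2-SVP in the gas phase on the substituted carbon at carbon path, 10.5 kcal/mol, and that on the substituted carbon at nitrogen path, 10.6 kcal/mol, are about the same.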